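`C/[CH:3]=[CH:6]/[CH:9]=[CH:4]/CO.C[CH:1]=[O:8]>>C[C@H:3]1[CH:6]=[CH:9][C@@H:4](CO)[O:8][C@@H:1]1C`

`CO/[CH:4]=[CH:9]/[CH:6]=[CH:3]/C.C[CH:1]=[O:8]>>CO[C@@H:4]1[CH:9]=[CH:6][C@H:3](C)[C@@H:1](C)[O:8]1`

The two reactions shown share their class: either one, taken from left to right as drawn, is a hetero-Diels-Alder reaction of a diene with a heterodienophile.

Same in both members: the left-hand side pairs the aldehyde `C[CH:1]=[O:8]`, with carbonyl carbon C1 and oxygen O8, with a diene whose chain runs C3, C6, C9, C4, drawn with double bonds at C3-C6 and C9-C4. Same on the right-hand side too: one molecule, with a six-membered ring made of C3, C6, C9, C4, O8 and C1.

Bond changes, once for both. New on the right: C3-C1 forms and C4-O8 forms. C6-C9 rises to a double bond. C3-C6 and C9-C4 each drop to a single bond, and C1-O8 drops to a single bond too, so all three drawn double bonds of the left-hand side are gone.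

The one changed group sits on C4. The hydroxymethyl member has a hydroxymethyl group there, attached through its methylene carbon. The methoxy member has a methoxy group there, attached through its oxygen. Note for later: C4 is itself an atom whose bonds change, so on both sides the group stands directly on such an atom. On the left, C4 is the end of the diene chain; on the right, it is the ring atom bonded to O8 and C9.

For both members the reaction energy is taken between the separate, relaxed molecules of the two sides, right-hand side less left-hand side; structures are not part of the comparison: reactants and products are those of B3LYP-D3(BJ)/def2-SVP, and so are the harmonic frequencies; the reaction energies compared come from the single level B3LYP-D3(BJ)/def2-SVP, for the gas phase; two reaction energies within 1.0 kcal/mol of each other are too close to call; otherwise the more negative one is named as the lower; each free energy is that of ideal gases at 1 atm and 298.15 K; two molecules end as one in both reactions: translation and rotation are given up for vibration, a loss of entropy that the free energy counts and the electronic energy does not.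

In electronic energy the reaction energy of the hydroxymethyl member is -26.1 kcal/mol and that of the methoxy member -26.4 kcal/mol; with a difference of 0.3 kcal/mol no lower member is named.

In free energy the hydroxymethyl member shows a reaction energy of -6.1 kcal/mol, the methoxy member one of -7.4 kcal/mol; the methoxy member's reaction energy is the lower of the two, by 1.3 kcal/mol.

On paper, the methoxy member's reaction forwards and the hydroxymethyl member's backwards add up to an exchange, whose energy is the methoxy member's reaction energy less the hydroxymethyl member's.

From electronic energy to free energy, +20.0 kcal/mol is the shift of the hydroxymethyl member's reaction energy and +19.0 kcal/mol that of the methoxy member's; the difference was -0.3 kcal/mol and becomes -1.3 kcal/mol: a change of 1.0 kcal/mol.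

From 470 reactions of this class 479 pairs were formed and counted: a pair's difference changes by a median of 0.3 kcal/mol, against 18.9 kcal/mol for a reaction energy alone, both as sizes; in eight pairs out of ten the change is 0.7 kcal/mol or less; a lower member is named in electronic energy in 337 pairs; in free energy that member stays lower in 317, gives way in none, and the call is too close in 20; the pairs counted for the class include this pair.

If a further pair from the class is to be judged, the difference in free energy can be put equal to the one in electronic energy, a rule that is off by 0.7 kcal/mol or less eight times out of ten; the ranking is kept in 317 of 337 ranked pairs; a difference changes by 0.3 kcal/mol in the median, a reaction energy on its own shifts by 18.9 kcal/mol: at least twice as much; whether the harmonic treatment is right in itself, these counts do not say.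

Held against that rule, this pair's difference changes by 1.0 kcal/mol, outside the rule's 0.7 kcal/mol; the call is too close in electronic energy; in free energy the lower reaction energy belongs to the methoxy member.

How often such an estimate holds was counted on some computed cases of the class; for further cases it may hold less often.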